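How far along its path does the saddle point of this step lie, and does the step go with its class?

Let us begin at the reactant end of the path, before any bond has started to change, and write out the whole step: `C[C@:3]1(c2ccccn2)[CH2:9][O:4][C:6]1=O>>C[C:3](c1ccccn1)=[C:6]=O.[CH2:9]=[O:4]`.

The step drawn here, read from left to right, is a [2+2] cycloreversion of a beta-lactone to a ketene and a carbonyl compound.

Take the reactant `C[C@:3]1(c2ccccn2)[CH2:9][O:4][C:6]1=O` atom by atom. It holds a four-membered ring made of C3, C9, O4 and C6. C6 is a carbonyl carbon: it carries a doubly bonded oxygen outside the ring and a single bond to O4, so the ring holds an ester linkage. O4 is joined to C9, a methylene carbon with two hydrogens. C9 is joined to C3, and C3 is bonded to C6 in turn.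

Now look at what C3 carries. Besides its two ring neighbours it bears a methyl group and a pyridine ring, attached through the ring carbon next to the pyridine nitrogen. With four different groups around it, C3 is a stereocentre, drawn with one defined configuration. O4 carries nothing beyond its two ring bonds. Of the atoms in the four-membered ring, C3 alone bears carbon groups.

Now read across the arrow. The ring comes apart along two opposite edges. C3-C9 breaks. O4-C6 breaks. No new pair of atoms becomes bonded. The other two ring bonds stay and change in order: C3-C6 rises to a double bond, and C9-O4 rises to a double bond.

The fragment with C3 and C6 leaves as the ketene `C[C:3](=[C:6]=O)c1ccccn1`. C3 keeps its methyl group and its pyridine ring, and C6 keeps its oxygen, so two double bonds stand in a row from C3 through C6 to that oxygen. C3 now has three neighbours and is a stereocentre no longer. The fragment with C9 and O4 leaves as formaldehyde `[CH2:9]=[O:4]`, with C9 still holding its two hydrogens. One molecule has become two.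

Energies are electronic, at B3LYP-D3(BJ)/def2-SVP in the gas phase, counted from the minimum at the reactant end of the path; how far a bond has come means the share made of its change in Wiberg bond order between the path's two ends. 57.2 kcal/mol is the barrier, +29.5 kcal/mol the reaction energy. The saddle point in numbers: C3-C9 2.26 Å (bond order 0.31) and O4-C6 1.90 Å (bond order 0.35). The 143 steps of its class, computed alike, have a median of 62% for how far the two breaking bonds have come at the saddle point, and eight of ten lie between 55% and 68%; here it is 68% on the mean: this step lies at the upper edge of that span, within a point of its end. Of these steps the half with a reaction energy of +25.4 kcal/mol or under has its saddle points at a median of 57%, the other half at 65%: in this class the bonds have come less far at the saddle points of the less uphill steps; this step is of the more uphill half. The 87 classes computed alike, cut in three by their median reaction energies: in the most downhill third (-107.9 kcal/mol to -31.5 kcal/mol) the classes' saddle points lie at a median of 27%, in the middle third at 39%, in the third at the uphill end (-9.5 kcal/mol to +39.7 kcal/mol) at 51%; this step's class, at +25.4 kcal/mol, is of the last third; for related steps textbooks know this direction, the more downhill the earlier the saddle point, as the Hammond postulate. A next step of this step's class has 7 points to allow for around the class's median: eight of ten or more of its steps keep within that; less far the less uphill that next step is.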